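What does this step do to its atoms, and which molecules stand on each side of it?

Start with the groups at the reacting atoms of the left side, `C[n:8]1[n:6][n:3][c:1](C2OCCO2)[n:7]1`. This one molecule is a five-membered ring of four nitrogens and one carbon, C1. A methyl group sits on the ring nitrogen N8. C1 carries a dioxolane, a second five-membered ring, bonded through the carbon that lies between its two oxygens. The right side holds two molecules, `C[N-:8][N+:7]#[C:1]C1OCCO1` and `[N:6]#[N:3]`.

As drawn, from left to right, this step is a loss of dinitrogen from a 2-substituted tetrazole to a nitrile imine.

Two ring bonds break in the step. One is C1-N3, at the carbon that bears the dioxolane. The other is N8-N6, at the nitrogen that bears the methyl group. These two cuts divide the ring into two pieces, one with N6 and N3 and one with C1, N7 and N8. No pair of atoms is bonded on the right that was apart on the left. The piece with N6 and N3 is dinitrogen, where N6-N3 is drawn as a triple bond. The other piece is an open chain of three atoms, in which C1-N7 is drawn as a triple bond. That chain carries two formal charges, negative on N8 and positive on N7.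

The geometries, the harmonic frequencies and the energies all come from one level, B3LYP-D3(BJ)/def2-SVP in the gas phase; both reaction energies are taken between the separate, relaxed molecules of the two sides, the reactant side's energy being taken off the product side's; throughout this class one molecule becomes two. The correction of this step is -5.4 kcal/mol: its reaction energy is 27.6 kcal/mol in electronic energy and 22.2 kcal/mol with zero-point energy. Every vibration keeps some energy even at absolute zero, its zero-point energy; one molecule ends as two, so some vibrations have turned into free motion, and the product side holds less zero-point energy. Class aside, over 8,144 computed steps in which one molecule becomes two, none larger than 24 non-hydrogen atoms, around a median of -3.8 kcal/mol, four in five of the corrections lie from -5.0 kcal/mol to -2.4 kcal/mol; without a class to go by, the estimate is the electronic reaction energy less 3.8 kcal/mol, give or take 1.4 kcal/mol. Among 274 counted steps of this class the median correction is -5.2 kcal/mol; -5.4 kcal/mol to -4.8 kcal/mol holds four in five; the step told here stands at the lower end of that range. The reaction energy with zero-point energy of a further step of this class is estimated by its electronic reaction energy less 5.2 kcal/mol, the margin being 0.4 kcal/mol (how far that range reaches from its median); a margin here is on the correction alone, not on the reaction energy's own accuracy. The coarser rule, worked on this step, gives 23.8 kcal/mol where the calculation has 22.2 kcal/mol: 1.6 kcal/mol apart, outside the coarser rule's margin of 1.4 kcal/mol. Worked with the class's median, 27.6 kcal/mol less 5.2 kcal/mol comes to 22.4 kcal/mol, 0.2 kcal/mol from the computed 22.2 kcal/mol, inside the class's margin of 0.4 kcal/mol; on this step the class's rule is the closer of the two.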